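As drawn, the reactant `[H]/N=C([NH:5]C)\[C:3](O)=[C:2](\C)O` carries an enediol unit next to an amidine. C2 bears a methyl group and a hydroxyl group and is doubly bonded to C3, which bears a hydroxyl group of its own and is attached to the amidine carbon. That carbon holds the imine nitrogen and also N5, a nitrogen with one hydrogen and one methyl group. In the product `[H]/N=C1\[C-:3](O)[C@@:2](C)(O)[N@@H+:5]1C` N5 is joined to C2, so a ring of four atoms closes: N5, C2, C3 and the amidine carbon. The drawn product places a positive formal charge on N5 and a negative one on C3. Two bonds are involved. N5-C2 forms, and C3-C2 drops to a single bond. Nothing is drawn as breaking.

From the structures alone, one would expect a costly closure. The forecaster reasoned that a small ring with separated charges and no surrounding medium should lie high above the reactant. It reasoned that the nitrogen lone pair would have to reach C2 at an unfavourable angle. The forecaster thought that C2 would be a poor target for a nucleophile and that C3 could not take up negative charge well. The forecaster argued that N5 would give up its conjugation with the imine as it becomes an ammonium centre. The forecaster inferred that a product so high in energy should have a transition state close to it in character, and it therefore expected a late one. It pictured the new bond and the weakening of the double bond as a single motion, so the path should show one stage.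

Two conventions are needed for following the path. On energies, unless something else is named, an energy here is an electronic energy at B3LYP-D3(BJ)/def2-SVP in the gas phase, and a barrier is counted from the minimum at the reactant end of the path. On the bonding measures, bond orders are Wiberg bond orders in the IAO basis and charges are IAO charges.

The place to look at the reactant end of the stretch is the separation between N5 and C2 across the forming ring: at 3% of the stretch of the path in which the bonds change the electronic energy at B3LYP-D3(BJ)/def2-SVP in the gas phase is 45.7 kcal/mol above the minimum at the reactant end of the path, with N5-C2 at 2.48 Å (bond order 0.05).

The next thing to look at is the same contact at the top of the profile, where at 59% of that stretch the energy is 59.6 kcal/mol, with N5-C2 at 2.01 Å (bond order 0.43). As to the location of the saddle point, the transition state lies at 59% of the stretch of the path in which the bonds change. On the position: the blind forecast that the transition state would be late does not hold: judged by how far the bond changes have come, the transition state is central.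

How many stages does the profile have between its ends? On the shape of the path: the forecast that the path would run in one stage holds: the path has a single stage.

There remains the height of the climb. The calculation gives a barrier of 59.6 kcal/mol in electronic energy above the minimum at the reactant end of the path at B3LYP-D3(BJ)/def2-SVP in the gas phase. On the same geometries the calculation gives a barrier of 57.7 kcal/mol in electronic energy above the minimum at the reactant end of the path at ωB97M-V/def2-TZVP//B3LYP-D3(BJ)/def2-SVP in the gas phase. On the height: the blind forecast of 50.0 kcal/mol for the barrier in electronic energy above the minimum at the reactant end of the path at B3LYP-D3(BJ)/def2-SVP in the gas phase came out 9.6 kcal/mol too low.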